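One group is all that separates these two reactions: the fluoro member has a fluorine on the methylene carbon of the aldehyde, and the 2-furyl member has a 2-furyl group on that same carbon. The other molecule, `COc1ccoc1`, stays untouched in both. Here is the fluoro reaction as drawn, with labels on the reacting atoms: `CO[c:1]1[cH:9][cH:8]o[cH:2]1.FC[CH:7]=[O:6]>>CO[C:1]1=[CH:9][C@@H:8]2O[C@H:2]1[O:6][C@@H:7]2CF`. Swap the fluorine for the 2-furyl group and you have the other reaction.

What can you read off the drawing? Two bonds form: C8-C7 joins a ring carbon to the aldehyde carbon, and C2-O6 joins another ring carbon to the aldehyde oxygen. Where does the change sit? C7 gains a bond, and the methylene carbon bearing the group is bonded to C7. So the group stands next to a reacting atom, on a carbon that itself gains and loses no bond.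

That leaves you two questions. What does the swap do to the barrier? And what does it do to the two new bonds?

The setting, unless another is named: electronic energy, ωB97M-V/def2-TZVP//B3LYP-D3(BJ)/def2-SVP, the gas phase, with a barrier measured from the separated molecules. In the calculation, going from the fluoro member to the 2-furyl member raises the barrier in electronic energy above the separated molecules at ωB97M-V/def2-TZVP//B3LYP-D3(BJ)/def2-SVP in the gas phase by 1.2 kcal/mol, from 20.7 kcal/mol to 21.9 kcal/mol.

Now open up each transition state. Bond orders are Wiberg bond orders in the IAO basis, at B3LYP-D3(BJ)/def2-SVP. The group stands beside C7. The next bond to ask about is C8-C7, the one that closes on C7, and you hold it against C2-O6. Which of the two has come further in the fluoro member? At the transition state of the fluoro member, C2-O6 is less advanced than C8-C7. And in the 2-furyl member? C8-C7 is further along than C2-O6 at the transition state of the 2-furyl member.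

Now set the two structures side by side, bond by bond: the two members are about the same in the C8-C7 distance, the C2-O6 distance, the share of its change in bond order that C8-C7 has made and the share of its change in bond order that C2-O6 has made, all at the transition state. Where on the path does the saddle point stand? The transition state is central in both members.

Where does the step end? Read the product off the drawing: C9-C1 rises to a double bond, and C1-C2, C8-C9 and C7-O6 drop to single bonds. How do the two reaction energies compare? The reaction energy in electronic energy between the separate, relaxed molecules of the two sides at ωB97M-V/def2-TZVP//B3LYP-D3(BJ)/def2-SVP in the gas phase for the fluoro member, -6.5 kcal/mol, and that for the 2-furyl member, -6.4 kcal/mol, are about the same.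

Last, turn to the calculation that supplied the geometries, where the barrier in electronic energy above the separated molecules at B3LYP-D3(BJ)/def2-SVP in the gas phase for the fluoro member, 18.2 kcal/mol, is lower than that for the 2-furyl member, 20.3 kcal/mol.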